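`CC(=O)O[C@H:7]1[CH2:8][C:1](c2ccccc2)=[N:2]1`

C8-C7 breaks, C8-C1 rises to a double bond, N2-C7 rises to a double bond, and C1-N2 drops to a single bond. Those changes make up the whole of the step drawn as `CC(=O)O[C@H:7]1[CH2:8][C:1](c2ccccc2)=[N:2]1>>CC(=O)O/[CH:7]=[N:2]/[C:1](c1ccccc1)=[CH2:8]`. No atom arrives or departs and no hydrogen moves: reactant and product are isomers, and what differs between them is how one skeleton is connected.

The reactant is `CC(=O)O[C@H]1CC(c2ccccc2)=N1`, a ring of four atoms, three of them carbon and one nitrogen. With labels on the atoms concerned it reads `CC(=O)O[C@H:7]1[CH2:8][C:1](c2ccccc2)=[N:2]1`. Around the ring, C1 carries the double bond to N2, N2 is joined to C7, C7 to C8, and C8 to C1. C1 bears the phenyl group, attached directly, and has no hydrogen. C7 bears one hydrogen and the acetoxy group, attached through its ester oxygen, and it is the one stereogenic centre of the molecule as drawn. C8 is a methylene carbon with two hydrogens and no substituent, and it stands next to both the phenyl-bearing C1 and the acetoxy-bearing C7. N2 carries no substituent.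

The product is `[CH2:8]=[C:1](/[N:2]=[CH:7]/OC(C)=O)c1ccccc1`, and it has no ring apart from the phenyl group. The former ring atoms now form an open chain in the order C8, C1, N2, C7, with a double bond at each end of the chain and a single bond in the middle. C8 has become a methylene end, still with its two hydrogens. The phenyl group stays on C1, which is bonded to N2. The acetoxy group and the hydrogen stay on C7, at the opposite end of the chain from C8. C7 is no longer a stereogenic centre; the double bond between C7 and N2 is drawn with the acetoxy group and C1 trans across it.

This reaction's class has a card, which rests on 34 reactions of our own computing; each is, as drawn, a four-electron ring opening of a 1-azetine, and has a path that joins its two ends; all of them are computed here along the path that forms the new stereogenic double bond in the (E) form, and start from a 2-phenyl-1-azetine with a group at position 4 or a 1-azetine with a group at position 3. The level is ωB97M-V/def2-TZVP//B3LYP-D3(BJ)/def2-SVP in the gas phase, the energies are electronic, and a barrier counts from the minimum at the reactant end of the path. On the card the middle eight tenths of the barriers run from 27.8 kcal/mol to 36.4 kcal/mol, around a median of 33.6 kcal/mol. With each member left out in turn, the median of the others misses its barrier by 2.9 kcal/mol on the mean and comes within two kcal/mol for 41% of them. This reaction's own estimate, made without it, is 33.8 kcal/mol. Calculated, the barrier is 30.5 kcal/mol. That lies inside the span of the card's middle eight tenths. At 3.3 kcal/mol too high, the estimate's miss is about as large as the card's mean error of 2.9 kcal/mol. At the saddle point, C8-C7: between 2.08 Å and 2.12 Å in eight of ten of the card's reactions, 2.10 Å by the card's estimate, 2.08 Å in the calculation. As judged by how far its bonds have changed, the saddle point is central.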